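`O=[S:5]1(=O)[CH2:1][CH:9]=[CH:10][CH:4]=[C:3](Cc2ccccc2)[CH2:6]1>>O=[S:5]=O.c1ccc(C[C:3](/[CH:4]=[CH:10]\[CH:9]=[CH2:1])=[CH2:6])cc1`

`CO[C:3]1=[CH:4][CH:10]=[CH:9][CH2:1][S:5](=O)(=O)[CH2:6]1>>CO[C:3](/[CH:4]=[CH:10]\[CH:9]=[CH2:1])=[CH2:6].O=[S:5]=O`

Read from left to right, both reactions drawn here are of one class: each is a cheletropic loss of sulfur dioxide from a 2,7-dihydrothiepine 1,1-dioxide to a hexa-1,3,5-triene whose middle double bond is cis along the chain.

Same in both: a ring of seven atoms, six carbons and one sulfur, with two oxygens on the sulfur and two carbon-carbon double bonds in the ring. Going round from the sulfur, the atoms run S5, C1, C9, C10, C4, C3, C6 and back to S5. C9-C10 and C4-C3 are the drawn double bonds, joined through the single bond C10-C4. C1 and C6 are the ring carbons on either side of S5. Two bonds break, C1-S5 and C6-S5, and S5 leaves with its two oxygens. No new bond joins atoms that were apart, and the carbon chain from C1 to C6 stays whole. Along that chain, C1-C9, C10-C4 and C3-C6 each rise to a double bond, while C9-C10 and C4-C3 each drop to a single bond.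

The one change is the group on C3. The benzyl member has a benzyl group there, a methylene carbon carrying a phenyl ring; the methoxy member has a methoxy group, joined to C3 through its oxygen. C3 has no bond to S5. It sits right next to C6, so the group stands one atom along from a carbon that loses its bond to sulfur. The products are sulfur dioxide and the open triene, with the benzyl or methoxy group still on C3.

Either member's barrier starts from the reactant at its lowest located minimum; one set of geometries, from B3LYP-D3(BJ)/def2-SVP, serves both levels; a gap is called only where it is larger than 1.0 kcal/mol; all barriers here are electronic energies in the gas phase.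

At B3LYP-D3(BJ)/def2-SVP the barrier is 18.9 kcal/mol for the benzyl member and 17.4 kcal/mol for the methoxy member, a gap of 1.5 kcal/mol with the methoxy member as the lower.

The benzyl member comes to a barrier of 25.1 kcal/mol at B3LYP-D3(BJ)/def2-TZVP, the methoxy member to one of 23.1 kcal/mol; the methoxy member's is the lower by 2.0 kcal/mol.

Set against B3LYP-D3(BJ)/def2-SVP, B3LYP-D3(BJ)/def2-TZVP moves the benzyl member's barrier by +6.2 kcal/mol and the methoxy member's by +5.7 kcal/mol: the gap (the methoxy member's barrier less the benzyl member's) goes from -1.5 kcal/mol to -2.0 kcal/mol and so moves by 0.5 kcal/mol.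

Over 128 counted pairs, made of 92 reactions of this class, 4.9 kcal/mol is the median size of a barrier's move and 0.2 kcal/mol that of a gap's; eight of ten gaps move by 0.6 kcal/mol or less; among the 67 pairs with a called gap at B3LYP-D3(BJ)/def2-SVP the order is the same at B3LYP-D3(BJ)/def2-TZVP for 60, the other way round for none and too close to call for 7; this pair is one of those counted.

For a further pair of this class, the gap at B3LYP-D3(BJ)/def2-SVP stands for the gap at B3LYP-D3(BJ)/def2-TZVP, give or take 0.6 kcal/mol in eight cases of ten; a single barrier is another matter: its median move, 4.9 kcal/mol, is at least twice the gap's, 0.2 kcal/mol; these numbers are on the change of level alone, not on how true either level is.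

The gap of this pair moves by 0.5 kcal/mol, which lies within the 0.6 kcal/mol of eight in ten; the methoxy member has the lower barrier at B3LYP-D3(BJ)/def2-SVP and at B3LYP-D3(BJ)/def2-TZVP alike: the order holds.

How often such an estimate holds was counted on some computed cases of the class; for further cases it may hold less often.

The barriers are better taken from ωB97M-V/def2-TZVP, which on the same geometries gives 37.0 kcal/mol for the benzyl member and 34.6 kcal/mol for the methoxy member.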